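`C[C:5](Cl)=[C:4]=O.O=[C:8]=[CH:7]Br`

Which bonds have to be made and broken among C5, C4, C7 and C8 in `C[C:5](Cl)=[C:4]=O.O=[C:8]=[CH:7]Br>>C[C@:5]1(Cl)[C:4](=O)[C@H:7](Br)[C:8]1=O`? As drawn, from left to right, this step is a [2+2] cycloaddition of two ketenes to a cyclobutane-1,3-dione.

Two bonds form between the molecules, C5-C8 and C4-C7. No drawn bond breaks outright. C5-C4 drops to a single bond, and C7-C8 drops to a single bond.

What are the two molecules on the left? One ketene has C5 double-bonded to C4, with the oxygen on C4; C5 bears a methyl group and a chlorine atom. The other ketene has C7 double-bonded to C8, with the oxygen on C8; C7 bears a hydrogen atom and a bromine atom.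

What stands on the right? One molecule, its ring running C5, C4, C7, C8 and back to C5. The carbonyl carbons C4 and C8 alternate with C5 and C7. C5 and C7 are its two stereocentres, each drawn with a set configuration.

All energies are electronic energies in the gas phase; each reaction energy is taken between the separate, relaxed molecules of the two sides; the two levels differ in how the energy is computed, not in the structures: the geometries are those of B3LYP-D3(BJ)/def2-SVP. For this step the calculation gives a reaction energy of -29.1 kcal/mol at B3LYP/def2-SVP and of -35.5 kcal/mol at B3LYP-D3(BJ)/def2-SVP: a shift of -6.4 kcal/mol. Within the class, over 52 counted steps, the median shift is -7.3 kcal/mol, with eight of ten between -7.9 kcal/mol and -5.2 kcal/mol; this step is among those counted and lies inside that span. For a further step in this class, its reaction energy at B3LYP/def2-SVP less 7.3 kcal/mol stands for the one at B3LYP-D3(BJ)/def2-SVP, give or take 2.1 kcal/mol, as far as that span reaches from the median; such a margin covers the move from one level to the other and says nothing of the error left at the second. For this step the rule yields -29.1 kcal/mol less 7.3 kcal/mol, that is -36.4 kcal/mol, where B3LYP-D3(BJ)/def2-SVP gives -35.5 kcal/mol, 0.9 kcal/mol away, inside the margin.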